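Which groups sit on or next to the reacting atoms in this reaction, `C/[N:6]=[N+:1](\C)[N-:9]C(=O)C(F)(F)F.C=CC[CH:3]=[CH2:4]>>C=CC[C@H:3]1[N:9](C(=O)C(F)(F)F)[N:1](C)[N:6](C)[CH2:4]1`?

The step drawn here, read from left to right, is a 1,3-dipolar cycloaddition of an azimine to an alkene.

What does the azimine carry? In `C/[N:6]=[N+:1](\C)[N-:9]C(=O)C(F)(F)F` three nitrogens stand in an open chain. N6 bears a methyl group and is drawn with a double bond to N1. N1, the central atom, bears a second methyl group and the formal positive charge. N9 bears the formal negative charge and a trifluoroacetyl group, attached through its carbonyl carbon, and the carbon next to that carbonyl holds three fluorines.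

What does the alkene carry? `C=CC[CH:3]=[CH2:4]` is a chain of five carbons with a double bond at each end. One of these two double bonds takes part, the one between C3 and C4. C4 is a methylene end with two hydrogens. C3 bears one hydrogen and a methylene group, and that methylene group leads on to the other double bond, which stays as drawn.

Which bonds change? N6-C4 forms and N9-C3 forms: two new bonds, each joining an end nitrogen of the azimine to a carbon of the alkene. The methyl-bearing N6 goes to the unsubstituted end C4, and the acylated N9 goes to the substituted carbon C3. N6-N1 drops to a single bond, and C4-C3 drops to a single bond.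

What is new in the product? `C=CC[C@H:3]1[N:9](C(=O)C(F)(F)F)[N:1](C)[N:6](C)[CH2:4]1` holds a five-membered ring of three adjacent nitrogens and two carbons, and the formal charges on N1 and N9 are gone. C3 is now a stereocentre in the ring and bears the side chain with its terminal double bond.

Barriers from the separated molecules, in electronic energy, in the gas phase, on geometries optimised at B3LYP-D3(BJ)/def2-SVP.

-11.2 kcal/mol: by so much this step's barrier moves from B3LYP/def2-SVP, 15.3 kcal/mol, to B3LYP-D3(BJ)/def2-SVP, 4.1 kcal/mol.

Over 154 steps of the class, computed alike, that change has a median of -10.3 kcal/mol; its middle eight tenths run from -11.6 kcal/mol to -8.5 kcal/mol: this step lies inside that span.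

In eight of ten or more of these steps the class's median, added to the barrier at B3LYP/def2-SVP, gave the barrier at B3LYP-D3(BJ)/def2-SVP to within 1.8 kcal/mol: on a next step of the class computed alike allow for that much.

For this step the sum is 5.0 kcal/mol and the barrier at B3LYP-D3(BJ)/def2-SVP 4.1 kcal/mol: 0.9 kcal/mol apart, within the allowance. With the geometries unchanged, a better level, ωB97M-V/def2-TZVP, gives this step a barrier of 12.5 kcal/mol.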